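Hydrogen member, then 3-cyanophenyl member: `O=[S@@:1]1[CH2:5][CH:7]=[CH:4][CH2:6][O:3]1>>O=[S:1]=[O:3].[CH2:5]=[CH:7][CH:4]=[CH2:6]` and `N#Cc1cccc([C:7]2=[CH:4][CH2:6][O:3][S@@:1](=O)[CH2:5]2)c1>>N#Cc1cccc([C:7]([CH:4]=[CH2:6])=[CH2:5])c1.O=[S:1]=[O:3]`.

The pair shown is made of two reactions of a single class: from left to right as drawn, a retro-hetero-Diels-Alder loss of sulfur dioxide from a sultine to a diene each time.

One change between the two structures: C7 bears a hydrogen atom in the hydrogen member and a 3-cyanophenyl group in the 3-cyanophenyl member. Left-hand side, each time: one molecule, a six-membered ring running S1, C5, C7, C4, C6, O3 and back to S1. S1 also carries a doubly bonded oxygen outside the ring, and C7-C4 is the ring's double bond. Right-hand side, each time: two molecules, sulfur dioxide with S1 and O3 in it, and an open-chain diene running C5, C7, C4, C6.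

The bond changes are the same in both members. Two bonds break, C5-S1 and C6-O3, and the ring is gone. New on the right: C5-C7 rises to a double bond, C4-C6 rises to a double bond, and O3-S1 rises to a double bond. C7-C4 drops to a single bond.

The changed group sits directly on C7, on both sides. C7 is an atom whose bonds change: it is an end of C5-C7 and of C7-C4. It is next to C5, the carbon that loses S1. On the right-hand side C7 is an inner carbon of the diene, between C5 and C4, with the group still bonded to it. The cyano group stands meta to C7 on the benzene ring of the 3-cyanophenyl group, outside the atoms whose bonds change.

Two reaction energies within 1.0 kcal/mol of each other are too close to call; otherwise the more negative one is named as the lower; reactants and products keep the structures optimised at B3LYP-D3(BJ)/def2-SVP, at whichever level their energy is computed; what is compared throughout is the electronic reaction energy in the gas phase; one definition serves both members: right-hand side less left-hand side, taken between the separate, relaxed molecules of the two sides.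

For the reaction energy at B3LYP/def2-SVP the calculation returns 8.2 kcal/mol for the hydrogen member and 10.1 kcal/mol for the 3-cyanophenyl member; the hydrogen member's reaction energy is the lower of the two, by 1.9 kcal/mol.

The hydrogen member has a reaction energy of 14.4 kcal/mol at B3LYP-D3(BJ)/def2-SVP, the 3-cyanophenyl member one of 16.0 kcal/mol; the two differ by 1.6 kcal/mol, with the hydrogen member the lower.

The difference, the 3-cyanophenyl member's reaction energy less the hydrogen member's, is what a formal exchange would cost or give: the 3-cyanophenyl member's reaction forwards together with the hydrogen member's backwards.

Putting B3LYP-D3(BJ)/def2-SVP in place of B3LYP/def2-SVP shifts the hydrogen member's reaction energy by +6.2 kcal/mol and the 3-cyanophenyl member's by +5.9 kcal/mol; the difference between the two changes by 0.3 kcal/mol, from +1.9 kcal/mol to +1.6 kcal/mol.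

For 240 pairs from 221 reactions of the class, a pair's difference changes by a median of 0.2 kcal/mol, against 7.8 kcal/mol for a reaction energy alone, both as sizes; in eight pairs out of ten the change is 0.8 kcal/mol or less; ranking is possible at B3LYP/def2-SVP for 129 pairs: at B3LYP-D3(BJ)/def2-SVP the ranking comes out the same in 121, opposite in none, too close to call in 8; this pair is part of that count.

For one more pair from the class, the difference at B3LYP-D3(BJ)/def2-SVP can be put equal to the one at B3LYP/def2-SVP, a rule that is off by 0.8 kcal/mol or less eight times out of ten; in 121 of the 129 ranked pairs the lower member stays the same; one reaction energy alone shifts by 7.8 kcal/mol in the median, at least double the 0.2 kcal/mol of a difference; the accuracy of either level is not what these counts test.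

The rule, applied to this pair, misses by 0.3 kcal/mol, within the 0.8 kcal/mol allowed; the hydrogen member stays the lower member, at B3LYP/def2-SVP and at B3LYP-D3(BJ)/def2-SVP.

How often such an estimate holds was counted on some computed cases of the class; for further cases it may hold less often.

A basis as small as def2-SVP describes oxidised sulfur poorly. The reaction energies are better taken from ωB97M-V/def2-TZVP, which on the same geometries gives +8.8 kcal/mol for the hydrogen member and +9.7 kcal/mol for the 3-cyanophenyl member.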